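How high is the barrier of this step, and from which point should I count it?

Start with what the drawing shows: `N#CC/[C:5]([CH2:2]C#N)=[O+:7]/[O-:3]>>N#CC/[C:5](=[CH:2]\C#N)[O:7][OH:3]`. C5 is the central carbon here. It is bonded to O7, and O7 is bonded to the end oxygen O3. O7 carries the formal plus charge and O3 the formal minus charge. C5 also bears a cyanomethyl group, and it is joined to C2. That carbon, C2, carries a cyano group of its own and the hydrogen H2, so the hydrogen that moves sits right beside a cyano group.

Compare the two sides of the arrow. H2-O3 forms and H2-C2 breaks, while C2-C5 rises to a double bond and C5-O7 drops to a single bond. The step drawn here, read from left to right, is a 1,4-shift of a hydrogen from the syn alkyl group of a carbonyl oxide to its end oxygen.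

What might one guess from these structures alone? The forecaster reasoned that the cyano group on C2 would make H2 appreciably acidic. It argued that the strongly basic O3 would take H2 much as a base takes a proton. An acidified hydrogen should therefore lower the barrier. The forecaster also reasoned that the new double bond would be conjugated with that same cyano group and would stabilise the product side. It expected a barrier lower and a reaction energy more negative than for a plain alkyl carbonyl oxide.

Now to your question, which needs a convention first: barriers are counted from the reactant at its lowest located minimum; unless something else is named they are given in electronic energy, in the gas phase, at ωB97M-V/def2-TZVP//B3LYP-D3(BJ)/def2-SVP. For this step the calculation gives a barrier of 11.5 kcal/mol in electronic energy above the reactant at its lowest located minimum at ωB97M-V/def2-TZVP//B3LYP-D3(BJ)/def2-SVP in the gas phase. On the height of this climb, the blind forecast of 14.0 kcal/mol for the barrier in electronic energy above the reactant at its lowest located minimum at ωB97M-V/def2-TZVP//B3LYP-D3(BJ)/def2-SVP in the gas phase was 2.5 kcal/mol too high.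

Your second question was the starting point. The path itself begins in a minimum on the reactant side, and that minimum is a zero of its own. Counted from there, the calculation reports a barrier of 11.5 kcal/mol in electronic energy above the minimum at the reactant end of the path at ωB97M-V/def2-TZVP//B3LYP-D3(BJ)/def2-SVP in the gas phase.

The level of theory comes next. Hold the geometries fixed and let the method change: on the geometries optimised at B3LYP-D3(BJ)/def2-SVP, the saddle point's and those of the minima on both sides, the barrier in electronic energy above the reactant at its lowest located minimum in the gas phase comes to 11.1 kcal/mol at B3LYP-D3(BJ)/def2-SVP, 12.4 kcal/mol at B3LYP-D3(BJ)/def2-TZVP, 12.3 kcal/mol at M06-2X/def2-TZVP, 10.4 kcal/mol at PBE0-D3(BJ)/def2-TZVP and 11.5 kcal/mol at ωB97M-V/def2-TZVP. Now take each one against the level that produced the geometries. Begin with the same functional: set against B3LYP-D3(BJ)/def2-SVP, B3LYP-D3(BJ)/def2-TZVP//B3LYP-D3(BJ)/def2-SVP raises the barrier, counted from the reactant at its lowest located minimum, by 1.3 kcal/mol, both in electronic energy in the gas phase. Turning to another functional, set against B3LYP-D3(BJ)/def2-SVP, M06-2X/def2-TZVP//B3LYP-D3(BJ)/def2-SVP raises the barrier, counted from the reactant at its lowest located minimum, by 1.3 kcal/mol, both in electronic energy in the gas phase. Set against B3LYP-D3(BJ)/def2-SVP, PBE0-D3(BJ)/def2-TZVP//B3LYP-D3(BJ)/def2-SVP moves the barrier, counted from the reactant at its lowest located minimum, by 0.7 kcal/mol, which counts as about the same, both in electronic energy in the gas phase.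

Finally, consider where the step leads. The path closes with a reaction energy in electronic energy between the minima at the two ends of the path at ωB97M-V/def2-TZVP//B3LYP-D3(BJ)/def2-SVP in the gas phase that comes to -29.0 kcal/mol. The geometry's own level has a reaction energy in electronic energy between the minima at the two ends of the path at B3LYP-D3(BJ)/def2-SVP in the gas phase that comes to -27.2 kcal/mol. The calculation adds a reaction energy in electronic energy between the separate, relaxed molecules of the two sides at ωB97M-V/def2-TZVP//B3LYP-D3(BJ)/def2-SVP in the gas phase that comes to -29.0 kcal/mol. The blind forecast of -21.0 kcal/mol for the reaction energy in electronic energy between the separate, relaxed molecules of the two sides at ωB97M-V/def2-TZVP//B3LYP-D3(BJ)/def2-SVP in the gas phase was 8.0 kcal/mol too high.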